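Student: My notes give many barriers for this one step, so which number is the barrier?

Tutor: Look at the drawing first: `COC(=O)[N-:8]/[N+:7](C)=[N:5]/C.FC(F)(F)[C:6]#[CH:2]>>COC(=O)[N:8]1[N:7](C)[N:5](C)[CH:2]=[C:6]1C(F)(F)F`. N8 carries the ester group and the formal negative charge, N7 carries a methyl group and the formal positive charge, and N5 carries the other methyl group. On the alkyne, C6 carries the trifluoromethyl group and C2 carries hydrogen. N5-C2 and N8-C6 are the two new bonds, and they close a ring of five atoms. C2-C6 drops to a double bond, and N5-N7 drops to a single bond.

As drawn, from left to right, this step is a 1,3-dipolar cycloaddition of an azimine to an alkyne.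

The forecaster reasoned that the trifluoromethyl group should make the alkyne a good acceptor for the dipole and so lower the barrier. The forecaster expected that bending the linear alkyne and the dipole should cost energy. The forecaster reasoned that the step should release energy, with two new nitrogen-carbon sigma bonds replacing two pi bonds and the charge separation of the dipole quenched. The forecaster thought that three adjacent nitrogens with repelling lone pairs should temper that gain.

Now we need a convention: barriers are counted from the separated molecules; unless something else is named they are given in electronic energy, in the gas phase, at ωB97M-V/def2-TZVP//B3LYP-D3(BJ)/def2-SVP. On that footing the calculation arrives at a barrier in electronic energy above the separated molecules at ωB97M-V/def2-TZVP//B3LYP-D3(BJ)/def2-SVP in the gas phase that comes to 10.8 kcal/mol. The blind forecast of 15.0 kcal/mol for the barrier in electronic energy above the separated molecules at ωB97M-V/def2-TZVP//B3LYP-D3(BJ)/def2-SVP in the gas phase was 4.2 kcal/mol too high.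

Next we change the kind of energy. Zero-point energy is the vibrational energy that a molecule keeps even in its lowest state. With it included, the climb stands at a barrier in electronic energy with zero-point energy above the separated molecules at ωB97M-V/def2-TZVP//B3LYP-D3(BJ)/def2-SVP in the gas phase that comes to 11.7 kcal/mol. Enthalpy brings a barrier in enthalpy above the separated molecules at ωB97M-V/def2-TZVP//B3LYP-D3(BJ)/def2-SVP in the gas phase that comes to 11.3 kcal/mol. Free energy brings a barrier in free energy (harmonic, 1 atm) above the separated molecules at ωB97M-V/def2-TZVP//B3LYP-D3(BJ)/def2-SVP in the gas phase that comes to 24.4 kcal/mol. A different treatment of the low modes brings a barrier in free energy (low modes after Grimme, 1 atm) above the separated molecules at ωB97M-V/def2-TZVP//B3LYP-D3(BJ)/def2-SVP in the gas phase that comes to 25.1 kcal/mol. A change of standard state gives a barrier in free energy (harmonic, 1 M) above the separated molecules at ωB97M-V/def2-TZVP//B3LYP-D3(BJ)/def2-SVP in the gas phase that comes to 22.5 kcal/mol. With both changes, the calculation reaches a barrier in free energy (low modes after Grimme, 1 M) above the separated molecules at ωB97M-V/def2-TZVP//B3LYP-D3(BJ)/def2-SVP in the gas phase that comes to 23.2 kcal/mol.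

Every count so far began at the separated molecules. The count can start from a second place as well. From it the calculation reaches a barrier in electronic energy above the complex of the two partners at ωB97M-V/def2-TZVP//B3LYP-D3(BJ)/def2-SVP in the gas phase that comes to 15.1 kcal/mol. The same starting point also yields a barrier in free energy (harmonic, 1 M) above the complex of the two partners at ωB97M-V/def2-TZVP//B3LYP-D3(BJ)/def2-SVP in the gas phase that comes to 18.6 kcal/mol.

And the distance between the two zeros? Counted from the complex of the two partners the barrier in electronic energy at B3LYP-D3(BJ)/def2-SVP in the gas phase is 7.9 kcal/mol higher than counted from the separated molecules. Keep basis-set superposition in mind: with a double-zeta basis, partners that sit close use each other's basis functions, so the complex and the saddle point both come out a few kcal/mol too low relative to the separated molecules.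

So each number is the barrier once its kind of energy and its zero are named. Now for where the step leads. The path ends with a reaction energy of -62.1 kcal/mol in electronic energy between the minima at the two ends of the path at ωB97M-V/def2-TZVP//B3LYP-D3(BJ)/def2-SVP in the gas phase. The two sides show a reaction energy of -66.4 kcal/mol in electronic energy between the separate, relaxed molecules of the two sides at ωB97M-V/def2-TZVP//B3LYP-D3(BJ)/def2-SVP in the gas phase. The blind forecast of -46.0 kcal/mol for the reaction energy in electronic energy between the separate, relaxed molecules of the two sides at ωB97M-V/def2-TZVP//B3LYP-D3(BJ)/def2-SVP in the gas phase was 20.4 kcal/mol too high.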